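A: The step as drawn is `c1(Oc2ccc(NC(=O)c3c(Cl)cccc3F)c(OC[CH:7]=[CH2:9])[c:5]2)cc(cc(c1)C(F)(F)F)C(F)(F)F>>N(c1ccc([c:5]2[C@@H:7](COc21)[CH2:9])Oc1cc(C(F)(F)F)cc(C(F)(F)F)c1)C(c1c(cccc1Cl)F)=O`. C5 is the radical carbon of the central ring. One ring neighbour of C5 carries the aryloxy group, and the other carries the oxygen of the allyl ether.

B: And the alkene?

A: C7 is its inner carbon, joined to the methylene on that oxygen, and C9 is the terminal methylene. C7-C5 forms and C9-C7 turns into a single bond. The new ring holds C5, its oxygen-bearing neighbour, the oxygen, the methylene and C7.

A: The step is an attack of an aryl radical on an allyl group that closes a five-membered ring.

B: What would one expect from the structures alone?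

A: The forecaster reasoned that an aryl radical should be very reactive because its unpaired electron lies in an in-plane orbital. The forecaster argued that the allyl group would have to turn so that its pi orbital could reach the radical lobe. That turn should cost some conjugation between the oxygen lone pair and the ring, and the forecaster concluded that this cost would be the main source of the barrier. Freezing the allyl rotors should add a little in free energy. The forming bond should be long at the transition state, and the short tether should compress it slightly.

B: What does the optimised transition state look like?

A: It has C7-C5 of length 2.36 Å in the transition state. The guess of 2.31 Å for C7-C5 was 0.05 Å too short.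

B: And the alkene bond?

A: The reactant has C9-C7 of length 1.32 Å at the path's reactant end, the transition state has C9-C7 at 1.34 Å at the transition state and the product has C9-C7 of length 1.49 Å in the path's last minimum. The new ring bond in the product shows C7-C5 measuring 1.52 Å at the path's product end.

B: How high is the barrier?

A: For the energies, the scale is gas-phase free energy (1 atm, 298 K, Grimme's treatment of low modes), from the minimum on the reactant side. A neural network potential named OrbMol v2 supplied geometries and energies. The calculation arrives at a barrier that comes to 3.4 kcal/mol. The blind guess of 6.5 kcal/mol for the barrier came out 3.1 kcal/mol too high. A single initial conformer stands behind the barrier.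

B: And where does the step end?

A: The closure comes out with a reaction energy that comes to -33.3 kcal/mol between the two end minima. The potential imitates ωB97M-V with def2-TZVPD.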